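`C[C@@H]1[C@@H](C=O)[C@H:2]2[CH:6]=[N:1][C@:8]1(c1ccccc1)[N:9]=[N:5]2`

Read the groups off the drawing first. C8 carries the phenyl group and sits next to the ring carbon with the methyl group. C2 carries a hydrogen and sits next to the ring carbon with the formyl group, so the formyl group is on no reacting atom. C2 and C8 are the bridgeheads, joined by three two-atom bridges: N5 and N9, then C6 and N1, then the two saturated carbons.

The step as drawn: `C[C@@H]1[C@@H](C=O)[C@H:2]2[CH:6]=[N:1][C@:8]1(c1ccccc1)[N:9]=[N:5]2>>C[C@@H]1[C@@H](C=O)[CH:2]=[CH:6][N:1]=[C:8]1c1ccccc1.[N:5]#[N:9]`. C8-N9 and N5-C2 break, and N5 and N9 leave as dinitrogen. C2-C6 and C8-N1 rise to double bonds, N5-N9 rises to a triple bond, and C6-N1 drops to a single bond. The organic product is a six-membered ring.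

The step drawn here, read from left to right, is a retro-Diels-Alder loss of dinitrogen from the bicyclic adduct of an azine and an alkene.

The forecaster expected a barrier below that of an all-carbon analogue because the breaking bonds were carbon-nitrogen single bonds beside an azo linkage. It expected the phenyl group on C8 to lower the barrier somewhat by delocalising charge. The forecaster reasoned that forming dinitrogen would pull the reaction energy down, and it thought the conjugated ring would add to that pull.

From here on, the level is ωB97M-V/def2-TZVP//B3LYP-D3(BJ)/def2-SVP in the gas phase and the energies are given in electronic energy, unless something else is named; a barrier is counted from the reactant at its lowest located minimum. The calculation gives a barrier in electronic energy above the reactant at its lowest located minimum at ωB97M-V/def2-TZVP//B3LYP-D3(BJ)/def2-SVP in the gas phase that comes to 11.4 kcal/mol. On the height of the climb, the blind forecast of 24.0 kcal/mol for the barrier in electronic energy above the reactant at its lowest located minimum at ωB97M-V/def2-TZVP//B3LYP-D3(BJ)/def2-SVP in the gas phase came out 12.6 kcal/mol too high.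

Next I keep the geometries and vary the method.

With the saddle point and the minima on both sides kept as optimised at B3LYP-D3(BJ)/def2-SVP, the barrier in electronic energy above the reactant at its lowest located minimum in the gas phase comes to 7.5 kcal/mol at B3LYP-D3(BJ)/def2-SVP, 10.1 kcal/mol at PBE0-D3(BJ)/def2-TZVP, 12.7 kcal/mol at ωB97X-D/def2-SVP and 11.4 kcal/mol at ωB97M-V/def2-TZVP. Shift by shift, set against B3LYP-D3(BJ)/def2-SVP, PBE0-D3(BJ)/def2-TZVP//B3LYP-D3(BJ)/def2-SVP raises the barrier, counted from the reactant at its lowest located minimum, by 2.6 kcal/mol, both in electronic energy in the gas phase, and set against B3LYP-D3(BJ)/def2-SVP, ωB97X-D/def2-SVP//B3LYP-D3(BJ)/def2-SVP raises the barrier, counted from the reactant at its lowest located minimum, by 5.2 kcal/mol, both in electronic energy in the gas phase.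

The medium comes last for the barrier. With acetonitrile, going from the gas phase to a conductor-like polarizable continuum model of acetonitrile at B3LYP-D3(BJ)/def2-SVP, in electronic energy, raises the barrier, counted from the reactant at its lowest located minimum, by 1.4 kcal/mol, and going from the gas phase to the SMD (solvation model based on density) continuum model of acetonitrile at B3LYP-D3(BJ)/def2-SVP, in electronic energy, raises the barrier, counted from the reactant at its lowest located minimum, by 2.0 kcal/mol. With toluene, going from the gas phase to a conductor-like polarizable continuum model of toluene at B3LYP-D3(BJ)/def2-SVP, in electronic energy, moves the barrier, counted from the reactant at its lowest located minimum, by 0.8 kcal/mol, which counts as about the same, and going from the gas phase to the SMD (solvation model based on density) continuum model of toluene at B3LYP-D3(BJ)/def2-SVP, in electronic energy, moves the barrier, counted from the reactant at its lowest located minimum, by 1.0 kcal/mol, which counts as about the same.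

Now to where the step leads. The path ends with a reaction energy of -34.5 kcal/mol in electronic energy between the minima at the two ends of the path at ωB97M-V/def2-TZVP//B3LYP-D3(BJ)/def2-SVP in the gas phase. It also shows a reaction energy of -32.6 kcal/mol in electronic energy between the minima at the two ends of the path at B3LYP-D3(BJ)/def2-SVP in the gas phase. The step has a reaction energy of -36.9 kcal/mol in electronic energy between the separate, relaxed molecules of the two sides at ωB97M-V/def2-TZVP//B3LYP-D3(BJ)/def2-SVP in the gas phase. The blind forecast of -47.0 kcal/mol for the reaction energy in electronic energy between the separate, relaxed molecules of the two sides at ωB97M-V/def2-TZVP//B3LYP-D3(BJ)/def2-SVP in the gas phase came out 10.1 kcal/mol too low.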